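`CS[C:8](=[S:4])[O:3][C:9]1(C2CCC2)CC[CH2:5]1>>CS[C:8]([SH:4])=[O:3].C1CC([C:9]2=[CH:5]CC2)C1`

`COC(OC)[C:9]1([O:3][C:8](SC)=[S:4])CC[CH2:5]1>>COC(OC)[C:9]1=[CH:5]CC1.CS[C:8](=[O:3])[SH:4]`

As drawn, from left to right, either reaction is a Chugaev elimination.

Same core in both reactions: a cyclobutane ring whose carbon C9 carries O3, and O3 is attached to the thiocarbonyl carbon C8, which has its double bond to S4 and also a methylthio group. C5 is the ring carbon right next to C9, and H5 is one of its hydrogens. In both, H5-C5 breaks, H5-S4 forms and C9-O3 breaks. The reacting atoms form a ring of six atoms at the transition state. C5-C9 rises to a double bond, O3-C8 rises to a double bond, and C8-S4 drops to a single bond.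

The one group changed stands directly on C9, an atom that loses a bond. In the cyclobutyl member it is a second cyclobutane ring, attached through one of its carbons. In the dimethoxymethyl member it is a carbon with two methoxy groups and one hydrogen. Neither group holds a reacting atom.

Products: the sulfur fragment is identical for both members, with C8 bearing O3 as its carbonyl oxygen, the methylthio group, and S4 now carrying the former H5. The other product is a cyclobutene that keeps the changed group on C9.

Gaps of 1.0 kcal/mol or less are left uncalled; electronic energy and the gas phase apply to every barrier here; no structure is optimised anew for either level: the geometries are those of B3LYP-D3(BJ)/def2-SVP; a barrier means, for both members, the height above the reactant at its lowest located minimum.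

At M06-2X/def2-TZVP the barrier is 39.1 kcal/mol for the cyclobutyl member and 43.3 kcal/mol for the dimethoxymethyl member: the cyclobutyl member has the lower barrier, by 4.2 kcal/mol.

At ωB97M-V/def2-TZVP one finds a barrier of 37.5 kcal/mol for the cyclobutyl member and of 41.6 kcal/mol for the dimethoxymethyl member: the cyclobutyl member has the lower barrier, by 4.1 kcal/mol.

The cyclobutyl member's barrier moves by -1.6 kcal/mol from M06-2X/def2-TZVP to ωB97M-V/def2-TZVP, the dimethoxymethyl member's by -1.7 kcal/mol; taken as the dimethoxymethyl member's barrier less the cyclobutyl member's, the gap is +4.2 kcal/mol at M06-2X/def2-TZVP and +4.1 kcal/mol at ωB97M-V/def2-TZVP, a move of 0.1 kcal/mol.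

Across 116 counted pairs of 135 reactions in this class, by size, the median move is 1.7 kcal/mol for a barrier and 0.2 kcal/mol for a gap, and eight gaps of ten move by 0.5 kcal/mol or less; 83 of the pairs have a gap that is called at M06-2X/def2-TZVP: at ωB97M-V/def2-TZVP the order is kept in 79 of these, turned round in none and too close to call in 4; this pair is among those counted.

Should a further pair of this class come up, carry the gap over from M06-2X/def2-TZVP to ωB97M-V/def2-TZVP unchanged and allow 0.5 kcal/mol, which covers eight cases of ten; against a gap's 0.2 kcal/mol, a barrier's own median move is 1.7 kcal/mol: twice as much or more; these numbers leave aside how near either level comes to the truth.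

Here the gap moves by 0.1 kcal/mol, which is within the allowance of 0.5 kcal/mol; the order of the two holds, with the cyclobutyl member the lower at M06-2X/def2-TZVP as at ωB97M-V/def2-TZVP.

How often such an estimate holds was counted on some computed cases of the class; for further cases it may hold less often.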